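`Br[c:7]1o[cH:5][cH:3][cH:4]1.C/[CH:1]=[CH:6]/C=O`

Let us draw the ring in which the bonds change: C7, C4, C3, C5, C1 and C6, six reacting atoms in all. Four of them come from the bromofuran `Br[c:7]1o[cH:5][cH:3][cH:4]1`, where C7 carries the bromine and is joined through the ring oxygen to C5. The other two come from the enal `C/[CH:1]=[CH:6]/C=O`, where C1 carries the methyl group and C6 the aldehyde group. We read the changes off the drawing. C7-C6 forms and C5-C1 forms. C7-C4 drops to a single bond, and C3-C5 drops to a single bond as well. C4-C3 rises to a double bond, and C6-C1 drops to a single bond. What comes out is the oxygen-bridged bicycle `C[C@@H:1]1[C@@H:5]2[CH:3]=[CH:4][C@@:7](Br)(O2)[C@H:6]1C=O`, with the bromine at the bridgehead C7. The saddle point that we located is the exo one, with the enal s-cis.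

Now the question we really want on the board: how high is the barrier of this step? And once we have written a number down, what exactly is that number, and how does it move when the same geometries are handed to another level of theory?

Let us settle the convention at this point: what follows is electronic energy at ωB97M-V/def2-TZVP on geometries from B3LYP-D3(BJ)/def2-SVP in the gas phase wherever nothing else is named, with each barrier counted from the separated molecules. Under that convention we write down a 22.4 kcal/mol barrier in electronic energy above the separated molecules at ωB97M-V/def2-TZVP//B3LYP-D3(BJ)/def2-SVP in the gas phase.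

Now we keep every structure as it is and go along the board. Side by side, on the geometries optimised at B3LYP-D3(BJ)/def2-SVP, the saddle point's and those of the minima on both sides, the barrier in electronic energy above the separated molecules in the gas phase comes to 17.9 kcal/mol at B3LYP-D3(BJ)/def2-SVP, 27.4 kcal/mol at B3LYP/6-31G(d), 18.0 kcal/mol at PBE0-D3(BJ)/def2-TZVP, 20.8 kcal/mol at ωB97X-D/def2-SVP and 22.4 kcal/mol at ωB97M-V/def2-TZVP.

What remains is to go through the shifts one at a time. We begin here: set against B3LYP-D3(BJ)/def2-SVP, PBE0-D3(BJ)/def2-TZVP//B3LYP-D3(BJ)/def2-SVP moves the barrier, counted from the separated molecules, by 0.1 kcal/mol, which counts as about the same, both in electronic energy in the gas phase. Next on our board, set against B3LYP-D3(BJ)/def2-SVP, ωB97X-D/def2-SVP//B3LYP-D3(BJ)/def2-SVP raises the barrier, counted from the separated molecules, by 2.9 kcal/mol, both in electronic energy in the gas phase. And then, set against B3LYP-D3(BJ)/def2-SVP, B3LYP/6-31G(d)//B3LYP-D3(BJ)/def2-SVP raises the barrier, counted from the separated molecules, by 9.6 kcal/mol, both in electronic energy in the gas phase.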